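Start with what you can read straight off the drawing: `[CH:4]#[N+:8][O-:6].O=C1C=C(F)C(=O)[CH:2]=[CH:3]1>>O=C1C=C(F)C(=O)[C@@H:2]2[CH:4]=[N:8][O:6][C@H:3]12`. On the left stands `[CH:4]#[N+:8][O-:6]`. C4 carries one hydrogen and is triple-bonded to N8, which bears a formal plus charge, and O6 sits on N8 with a formal minus charge. Then comes `O=C1C=C(F)C(=O)[CH:2]=[CH:3]1`, a six-membered ring. C2 and C3 are the two ends of a ring double bond, and each carries one hydrogen. What stands next to them? Each has a carbonyl group as its neighbour in the ring. And the fluorine? It sits on the other ring double bond, on the carbon joined to the carbonyl group beside C2.

As drawn, from left to right, this step is a 1,3-dipolar cycloaddition of a nitrile oxide to an alkene.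

Which atom goes to which? C4 goes to C2, and O6 goes to C3. So C4-C2 forms and O6-C3 forms, and these two new bonds close a ring through C2, C4, N8, O6 and C3. In the same step, C2-C3 drops to a single bond, and on the right you see C4-N8 drawn as a double bond. The fluorine stays on its ring carbon, and its ring double bond is drawn alike on both sides. Two things stay open for you: the height of the barrier and the place of the transition state.

One convention for the numbers: what follows is electronic energy at B3LYP-D3(BJ)/def2-SVP in the gas phase, with each barrier counted from the complex of the two partners, wherever nothing else is named. For the bonds, the charges are IAO charges and the bond orders are of Wiberg's kind, in the IAO basis.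

Now look at the atoms C4 and C2, and at O6 and C3: once 4% of the stretch of the path in which the bonds change lies behind, the electronic energy at B3LYP-D3(BJ)/def2-SVP in the gas phase has come to 6.6 kcal/mol above the complex of the two partners; C4-C2 measures 2.57 Å (bond order 0.06), O6-C3 measures 2.56 Å (0.06).

How high is the barrier? The calculation finds a 13.4 kcal/mol barrier in electronic energy above the complex of the two partners at B3LYP-D3(BJ)/def2-SVP in the gas phase. Beside it stands a 16.3 kcal/mol barrier in electronic energy above the complex of the two partners at ωB97M-V/def2-TZVP//B3LYP-D3(BJ)/def2-SVP in the gas phase.

Where does the transition state lie? The transition state is reached at 36% of the stretch of the path in which the bonds change. And how far have the two new bonds come at that point? At the transition state the two forming bonds stand, on average, at 29% of their change in bond order; under 40% counts as early and over 60% as late, so it is early; the per cent of the stretch measures something else, the place on the way. The path runs in one stage.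

Look again at C4-C2 and O6-C3: once 77% of the stretch of the path in which the bonds change lies behind, the electronic energy at B3LYP-D3(BJ)/def2-SVP in the gas phase has come to 7.8 kcal/mol below the complex of the two partners; C4-C2 measures 1.60 Å (bond order 0.88), O6-C3 measures 1.94 Å (0.62). At 77% of that stretch the path is not yet at its end: the energy there lies 19.0 kcal/mol above the minimum at the product end of the path. The calculation gives a reaction energy that comes to -26.8 kcal/mol in electronic energy between the minima at the two ends of the path at B3LYP-D3(BJ)/def2-SVP in the gas phase. With the geometries unchanged, a better level, ωB97M-V/def2-TZVP, gives this step a reaction energy of -35.6 kcal/mol.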